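In `C/C(C(F)F)=[C:1]1/[CH2:4][C:3](=O)[O:5]1>>CC(C(F)F)=[C:1]=[O:5].O=[C:3]=[CH2:4]` the bonds to break are C4-C1 and C3-O5, and the bonds to rise to a double bond are C4-C3 and O5-C1. As drawn, from left to right, this step is a [2+2] cycloreversion of a 4-alkylidene beta-lactone to two ketenes. The reactant `C/C(=[C:1]1/[CH2:4][C:3](=O)[O:5]1)C(F)F` holds a four-membered ring of C1, C4, C3 and O5. C1 is a ring carbon that carries an exocyclic carbon-carbon double bond, and the outer carbon of that double bond bears a methyl group and a difluoromethyl group. These two groups stand on no bond that changes. C4 is a methylene carbon with two hydrogens, joined to C1 and to C3. C3 is a carbonyl carbon: it bears an exocyclic oxygen by a double bond and is joined in the ring to C4 and O5. O5 is the ring oxygen, linking C3 to C1, so the ring contains an enol ester. The two bonds that break share no atom: C4-C1 joins the methylene carbon to the alkene carbon, and C3-O5 joins the carbonyl carbon to the ring oxygen. Each of the two ring bonds that remain ends up in a different product. The ring is gone in the products. In `CC(=[C:1]=[O:5])C(F)F`, C1 bears two double bonds, one to O5 and one to the carbon with the methyl and difluoromethyl groups. In `[CH2:4]=[C:3]=O`, C3 bears two double bonds, one to C4 and one to its carbonyl oxygen, and C4 keeps its two hydrogens. Geometries from B3LYP-D3(BJ)/def2-SVP; on them electronic energies in the gas phase, barriers from the reactant at its lowest located minimum. This step's barrier is 44.9 kcal/mol at B3LYP-D3(BJ)/def2-SVP and 40.5 kcal/mol at B3LYP-D3(BJ)/def2-TZVP: it moves by -4.4 kcal/mol. Over 55 steps of the class, computed alike, that change has a median of -4.1 kcal/mol; its middle eight tenths run from -4.4 kcal/mol to -3.4 kcal/mol: this step lies at the lower edge of that span. For a next step of this class computed alike: add the class's median to the barrier at B3LYP-D3(BJ)/def2-SVP and allow for 0.7 kcal/mol: in eight of ten or more of these steps the sum lay that near the barrier at B3LYP-D3(BJ)/def2-TZVP. For this step too the sum came within the allowance: 40.8 kcal/mol, 0.3 kcal/mol from its barrier at B3LYP-D3(BJ)/def2-TZVP; taken as it is, the barrier at B3LYP-D3(BJ)/def2-SVP misses that at B3LYP-D3(BJ)/def2-TZVP by 4.4 kcal/mol; this step is itself among the 55 steps counted.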